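Let us put the reactant on the board: `[H]/N=[C:3](/C)[CH2:6][CH2:9][O:2][CH3:1]`. C3 is the imine carbon. It carries the nitrogen with its hydrogen, a methyl group and the chain through C6. C6 and C9 are two methylene groups in a row, and C9 is bonded to the ether oxygen O2. O2 also carries the methyl carbon C1, and H1 is one of the three hydrogens on C1.

Two channels share this reactant. Channel 2 is drawn as `[H]/N=[C:3](/C)[CH2:6][CH2:9][O:2][CH3:1]>>[CH2:9]=[CH2:6].[O:2]=[CH2:1].[H]/N=[CH:3]/C`. Here C6-C3 breaks and C9-O2 breaks, and C6-C9 rises to a double bond, which gives ethylene. C1-H1 breaks, C3-H1 forms, and C1-O2 rises to a double bond, which gives formaldehyde. The third molecule on that product side is an imine with the former H1 on C3. The reacting atoms C3, C6, C9, O2, C1 and H1 form a ring of six atoms at the transition state.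

Channel 1 is drawn as `[H]/N=[C:3](/C)[CH2:6][CH2:9][O:2]C>>[CH2:9]=[CH2:6].[H]/N=[C:3](/C)[O:2]C`. The same two bonds break here, C6-C3 and C9-O2, and C9-C6 rises to a double bond, which again gives ethylene. The new bond is C3-O2, and the second molecule on this product side is `[H]/N=[C:3](/C)[O:2]C`. The reacting atoms C3, C6, C9 and O2 form a ring of four atoms at the transition state. So the fork on the board comes down to one question: C3 forms its new bond to H1 in channel 2 and to O2 in channel 1.

What would one expect from these drawings? The forecaster reasoned that the orbitals could not line up comfortably in the ring of four atoms of channel 1. It expected that this would keep that barrier high. The forecaster thought that the cycle of six atoms of channel 2 would suit the moving hydrogen far better. It expected that formaldehyde would act as a stable sink for the electrons. The forecaster expected that channel 2 would have the lower barrier, and it guessed a size for the gap.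

The level is B3LYP-D3/TZVP in the gas phase and the energies are given in electronic energy, unless something else is named; a barrier is counted from the reactant as the data set optimised it on its own. The energies are the RGD1 data set's own, at B3LYP-D3/TZVP; the set assigned each saddle point to its reaction with a trained classifier and reports no path followed from any of them at a DFT level; bond orders and charges are ours, at B3LYP-D3(BJ)/def2-SVP on the data set's geometries. On the two barriers, the blind forecast that channel 2 would have the lower barrier does not hold: the barrier in electronic energy at B3LYP-D3/TZVP in the gas phase (above the reactant as the data set optimised it on its own) on channel 1, 74.3 kcal/mol, is lower than that on channel 2, 85.1 kcal/mol. As to the size of the separation, the blind forecast of 12.0 kcal/mol for the gap by which channel 2 would lie below the other, both barriers taken in electronic energy at B3LYP-D3/TZVP in the gas phase (above the reactant as the data set optimised it on its own), came out 22.8 kcal/mol too large. Channel 1 has the lower barrier of the two channels told here. Side by side, the barrier in electronic energy at B3LYP-D3/TZVP in the gas phase (above the reactant as the data set optimised it on its own) of channel 2 lies 10.8 kcal/mol above that of channel 1.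

Now we look at the two product sides, three molecules in channel 2 and two in channel 1. The reaction energy in electronic energy at B3LYP-D3/TZVP in the gas phase (between the molecules of the two sides, each as the data set optimised it on its own) on channel 1, 12.1 kcal/mol, is lower than that on channel 2, 35.6 kcal/mol.

Next come the saddle points themselves, bond by bond. The bond orders are of Wiberg's kind, in the IAO basis, at B3LYP-D3(BJ)/def2-SVP on the data set's geometries. We take channel 2 and read off lengths of 1.32 Å for C3-H1 and 1.32 Å for C1-H1 and 1.98 Å for C9-O2 and 2.08 Å for C6-C3 at the transition state of channel 2. C3-H1 at the transition state of channel 2, 1.32 Å, and C1-H1, 1.32 Å, are about the same. For H1, C3-H1 has made 50% of its change in bond order at the transition state of channel 2, and C1-H1 has made 51% of its change in bond order. For the two bonds that hold the ethylene carbons to the rest, C9-O2 has made 58% of its change in bond order, and C6-C3 has made 58% of its change in bond order.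

On the board beside it we write channel 1, with lengths of 1.74 Å for C3-O2 and 1.99 Å for C6-C3 and 1.91 Å for C9-O2 at the transition state of channel 1. For the two bonds at C3, C3-O2 has made 52% of its change in bond order, and C6-C3 has made 54% of its change in bond order. At the transition state of channel 1, C6-C3 and C3-O2 are about equally far along. For the bond between C9 and O2, C9-O2 has made 58% of its change in bond order at the transition state of channel 1. The transition state is central in both channels.

Both channels break C9-O2, and we can set that bond of the one saddle point against the same bond of the other. The share of its change in bond order that C9-O2 has made at the transition state of channel 1, 58%, and that at the transition state of channel 2, 58%, are about the same. C9-O2 at the transition state of channel 1, 1.91 Å, is shorter than that bond at the transition state of channel 2, 1.98 Å. Does the C9-O2 distance at the transition state go along with the barrier here? In this pair the lower barrier in electronic energy at B3LYP-D3/TZVP in the gas phase goes with the shorter C9-O2 distance at the transition state.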